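What can be read off the drawings before anything is computed? The methoxycarbonyl member is `COC(=O)[C:7]1=[CH:6]C[CH:2]=[CH:3]1.FC(F)(F)[CH:9]=[O:8]>>COC(=O)[C:7]1=[CH:3][C@H:2]2C[C@@H:6]1[C@@H:9](C(F)(F)F)[O:8]2`, and the methyl member is `C[C:7]1=[CH:6]C[CH:2]=[CH:3]1.FC(F)(F)[CH:9]=[O:8]>>C[C:7]1=[CH:3][C@H:2]2C[C@@H:6]1[C@@H:9](C(F)(F)F)[O:8]2`. In both, the ring diene ends at C6 and C2, and the carbonyl of the aldehyde offers C9 and O8. C6-C9 and C2-O8 form. The trifluoromethyl group sits on C9, an atom that gains a bond. The one change is the group on C7. C7 gains no new bond of its own, and it stands next to C6, which does.

What might that group do? The forecaster reasoned that the aldehyde would be a strongly electron-poor partner, fed by donation from the diene. It reasoned that a methyl group on C7 would enrich the diene and that an ester group would pull density out of it. The forecaster expected the methyl member to have the lower barrier, and it guessed a size for the gap.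

How high does each barrier stand? The level is ωB97M-V/def2-TZVP//B3LYP-D3(BJ)/def2-SVP in the gas phase and the energies are given in electronic energy, unless something else is named; a barrier is counted from the separated molecules. The blind forecast that the methyl member would have the lower barrier holds: the barrier in electronic energy above the separated molecules at ωB97M-V/def2-TZVP//B3LYP-D3(BJ)/def2-SVP in the gas phase for the methoxycarbonyl member, 12.2 kcal/mol, is higher than that for the methyl member, 8.4 kcal/mol. The barrier in electronic energy above the separated molecules at ωB97M-V/def2-TZVP//B3LYP-D3(BJ)/def2-SVP in the gas phase of the methoxycarbonyl member lies 3.8 kcal/mol above that of the methyl member. As for the size of that difference, the blind forecast of 2.5 kcal/mol for the gap by which the methyl member would lie below the other, both barriers taken in electronic energy above the separated molecules at ωB97M-V/def2-TZVP//B3LYP-D3(BJ)/def2-SVP in the gas phase, came out 1.3 kcal/mol too small, which counts as a hit.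

What has to be known next is what each transition state looks like. By bond order is meant the Wiberg bond order in the IAO basis, by charge the IAO charge, at B3LYP-D3(BJ)/def2-SVP. In each member the reacting atoms form a ring of six atoms at the transition state, and the shape is endo.

How long are the two forming bonds? The methoxycarbonyl member shows lengths of 1.97 Å for C6-C9 and 2.16 Å for C2-O8 at the transition state of the methoxycarbonyl member, and the methyl member shows lengths of 1.94 Å for C6-C9 and 2.20 Å for C2-O8 at the transition state of the methyl member. Beginning at C6-C9, the bond beside the changed group, the two members are about the same in the C6-C9 distance, the charge on C6, the charge on C2 and the charge on C9, all at the transition state. At the other end of the diene, C2-O8 at the transition state of the methoxycarbonyl member, 2.16 Å, is shorter than that bond at the transition state of the methyl member, 2.20 Å. What about the oxygen on that bond? The charge on O8 at the transition state of the methoxycarbonyl member, -0.45 e, is more positive than that at the transition state of the methyl member, -0.48 e.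

Which bond has come further within each member? C6-C9 is further along than C2-O8 at the transition state of the methoxycarbonyl member, and at the transition state of the methyl member, C2-O8 is less advanced than C6-C9. Where on the path does the saddle point stand? Here the transition state is central in both members.

Where does the step end? In the calculation, the reaction energy in electronic energy between the separate, relaxed molecules of the two sides at ωB97M-V/def2-TZVP//B3LYP-D3(BJ)/def2-SVP in the gas phase for the methoxycarbonyl member, -20.3 kcal/mol, is higher than that for the methyl member, -21.7 kcal/mol.

How far does the barrier difference hang on the level? The geometry's own level has its pair of values: the barrier in electronic energy above the separated molecules at B3LYP-D3(BJ)/def2-SVP in the gas phase for the methoxycarbonyl member, 6.9 kcal/mol, is higher than that for the methyl member, 3.8 kcal/mol.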